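Which bonds change, and between which atoms, in the step `CC(C)C[C:7](/[CH:1]=[N:2]/C)=[CH:5]/[O:6][C:8](C)=O>>CC(C)C/[C:7](=[CH:1]/[N:2](C)[C:8](C)=O)[CH:5]=[O:6]`? The reactant carries an acetyl group on oxygen: C8 bears a methyl group and a carbonyl oxygen, and its third bond runs to O6. O6 sits on C5, which bears one hydrogen and is doubly bonded to C7, so this part of the molecule is an enol ester. C7 bears an isobutyl group through that group's methylene end, and its remaining bond runs to C1. C1 bears one hydrogen and is doubly bonded to N2, an imine nitrogen whose other substituent is a methyl group. O6, C5, C7, C1 and N2 thus make an open chain of five atoms, with C8 attached at the O6 end. The step drawn here, read from left to right, is a 1,5-shift of an acyl group from oxygen to nitrogen.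

Reactant and product are isomers, one molecule on each side, and each drawn molecule is free of rings. Six bonds change, all among the atoms O6, C5, C7, C1, N2 and C8. The O6-C8 bond breaks and the N2-C8 bond forms, which carries C8 from one end of the chain to the other. Along the chain, C5-O6 rises to a double bond, C7-C5 drops to a single bond, C1-C7 rises to a double bond and N2-C1 drops to a single bond. The isobutyl group, the hydrogens on C1 and C5, the methyl group on N2, and the methyl group and carbonyl oxygen on C8 stay as drawn. The product has two new functional groups: an amide at N2, which now bears the acetyl group, its methyl group and C1, and an aldehyde at C5, which stands on the alkene carbon C7.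

On geometries from B3LYP-D3(BJ)/def2-SVP throughout: electronic energies in the gas phase, with barriers from the reactant at its lowest located minimum. From B3LYP-D3(BJ)/def2-SVP to ωB97M-V/def2-TZVP this step's barrier goes from 13.4 kcal/mol to 15.8 kcal/mol: by +2.4 kcal/mol. Eight of ten of the 64 steps of its class computed alike show a move between +1.1 kcal/mol and +3.1 kcal/mol, with a median of +2.3 kcal/mol: this step lies inside that span. What to allow for on a next step of this class computed alike: 1.2 kcal/mol around the barrier at B3LYP-D3(BJ)/def2-SVP with the class's median added, as in eight of ten or more of these steps. This step's own sum, 15.7 kcal/mol, misses its barrier at ωB97M-V/def2-TZVP by 0.1 kcal/mol: within the allowance.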